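`C[C@@H:5]([CH:8]=[CH2:4])[S:9][C:1]#[N:7]`

Start with the bonds that have to be made and broken: N7-C4 forms and S9-C5 breaks. Now take a moment with the drawing. The reactant is `C[C@@H:5]([CH:8]=[CH2:4])[S:9][C:1]#[N:7]`. What sits on C5? A methyl group, a hydrogen, S9, and the vinyl group made of C8 and C4. S9 in turn is joined to C1, and C1 carries N7 by a triple bond, so the sulfur holds a cyano group. The nitrogen at the end of that cyano group and the terminal carbon C4 of the vinyl group are the two atoms that have to meet. And the product? It is `C/[CH:5]=[CH:8]\[CH2:4][N:7]=[C:1]=[S:9]`: N7 now stands on C4, C1 sits between N7 and S9 with a double bond to each, and C5 and C8 share the double bond, with the methyl group still on C5.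

Which other bonds must change to get from one drawing to the other? Four of them. C1-S9 rises to a double bond. C5-C8 rises to a double bond. C8-C4 drops to a single bond. N7-C1 goes from a triple bond to a double bond. Walk round the atoms involved, S9, C1, N7, C4, C8 and C5, and you close a loop: at the transition state the reacting atoms form a ring of six atoms.

That leaves three questions for you to carry along the path. How high is the barrier? Where does the transition state lie between the two ends? And do N7-C4 and S9-C5 change together or one after the other? We will take each one as the path reaches it.

Two conventions are needed for the numbers. The level is B3LYP-D3(BJ)/def2-SVP in the gas phase and the energies are given in electronic energy, unless something else is named; a barrier is counted from the minimum at the reactant end of the path. And by bond order is meant the Wiberg bond order in the IAO basis, by charge the IAO charge.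

We walk from the reactant end. Keep your eye on two distances, the gap between N7 and C4 and the S9-C5 bond, each with its bond order beside it. At 2% of the stretch of the path in which the bonds change the electronic energy at B3LYP-D3(BJ)/def2-SVP in the gas phase is 5.5 kcal/mol above the minimum at the reactant end of the path, with N7-C4 at 2.82 Å (bond order 0.02), S9-C5 at 2.01 Å (0.81). Hold on to those values as you move on.

Now go up to the top of the climb. How high is it? The calculation gives a barrier of 17.7 kcal/mol in electronic energy above the minimum at the reactant end of the path at B3LYP-D3(BJ)/def2-SVP in the gas phase. Next to it stands a barrier of 26.5 kcal/mol in electronic energy above the minimum at the reactant end of the path at ωB97M-V/def2-TZVP//B3LYP-D3(BJ)/def2-SVP in the gas phase.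

Where on the path is that top? The transition state lies at 52% of the stretch of the path in which the bonds change, and judged by how far the bond changes have come, the transition state is central. Now compare the two bonds at that point. S9-C5 is further along than N7-C4 at the transition state. How many stages does the path have? The path has a single stage. And the order across the whole path? Along the path N7-C4 lags behind S9-C5.

Now step beyond the top and look once more at the new bond at N7 and at what is left of S9-C5. At 75% of the stretch of the path in which the bonds change the electronic energy at B3LYP-D3(BJ)/def2-SVP in the gas phase is 10.8 kcal/mol above the minimum at the reactant end of the path, with N7-C4 at 1.76 Å (bond order 0.68), S9-C5 at 2.86 Å (0.08).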